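The bonds to be made and broken between the labelled atoms are read from the reaction `COC(=O)[C:1]1=[CH:7][O:8][C:5]1(C)C>>COC(=O)[C:1]([CH:7]=[O:8])=[C:5](C)C`. The step drawn here, read from left to right, is a four-electron ring opening of a 2H-oxete. O8-C5 breaks, and it is the one bond that the drawing breaks. No bond has to be made between two atoms that are unbonded in the reactant. The reactant is a four-membered ring of C1, C7, O8 and C5, with its double bond between C1 and C7. The methyl ester group stands on C1, joined through its carbonyl carbon. A hydrogen stands on C7, and two methyl groups stand on C5. As drawn, O8-C7 rises to a double bond. C1-C5 rises to a double bond as well, and C7-C1 drops to a single bond. The product is an open-chain alkene. In it, C7 and O8 are a formyl group on C1, which also bears the methyl ester group, and C5 is the alkene carbon with the two methyl groups. One level serves throughout, B3LYP-D3(BJ)/def2-SVP, and the energies are electronic; as its zero a barrier has the reactant at its lowest located minimum; every structure stays as optimised in the gas phase; a solvent model changes the energy alone. The barrier of this step is 20.1 kcal/mol in the gas phase, 18.2 kcal/mol in a conductor-like polarizable continuum model of acetonitrile; the shift with the change of medium is -1.9 kcal/mol. Among the steps counted for the class, 318 in all, the same change of medium shifts the barrier by -1.7 kcal/mol in the median, and by -2.4 kcal/mol to -0.8 kcal/mol in eight of ten; this step is one of the counted; it lies within that span. If a further step of this class is in question, take 1.7 kcal/mol off the value in the gas phase, and the result estimates that step's barrier in the conductor-like model of acetonitrile; the margin on that is 0.9 kcal/mol, the span's greatest distance from the median; that margin is on the change of medium alone; more than half of the median shift is margin here (0.9 kcal/mol of 1.7 kcal/mol): the direction carries to a further step, the size much less so. On the present step 20.1 kcal/mol less 1.7 kcal/mol comes out at 18.4 kcal/mol; in the conductor-like model of acetonitrile the calculation finds 18.2 kcal/mol; the two lie 0.2 kcal/mol apart, inside the margin; with nothing taken off the gap would be 1.9 kcal/mol.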